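In the step `COC(=O)[C:11]1=[CH:1][C@H:4]2[O:8][C:10](=O)[C@@H:9]1[C:7](CO)=[CH:3]2>>COC(=O)[c:11]1[cH:1][cH:4][cH:3][c:7](CO)[cH:9]1.O=[C:10]=[O:8]`, two groups sit close to the reacting atoms of the reactant `COC(=O)[C:11]1=[CH:1][C@@H:4]2[CH:3]=[C:7](CO)[C@H:9]1[C:10](=O)[O:8]2`. C11 bears the methyl ester group through its carbonyl carbon, and C7 bears the hydroxymethyl group. Neither group stands on an atom of a breaking bond: C11 and C7 are each bonded directly to C9, which is one end of the carbon-carbon bond that breaks. C9 and C4 each carry one hydrogen and are the two bridgeheads of the bicyclic skeleton. Three two-atom bridges link them: C1 and C11, joined by a double bond; C3 and C7, joined by a double bond; and O8 and C10, where C10 is a carbonyl carbon with an oxygen of its own outside the ring. C1 and C3, the neighbours of C4 in the carbon ring, each carry one hydrogen and no other substituent. O8 is the ring oxygen on C4, and C10 is bonded to C9.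

As drawn, from left to right, this step is a retro-Diels-Alder loss of carbon dioxide from the bicyclic adduct of a 2-pyrone and an alkyne.

Two bonds break in this step: C9-C10 and C4-O8. Breaking them releases the bridge of O8 and C10 as the molecule `O=[C:10]=[O:8]`, whose carbon C10 still holds its carbonyl oxygen. In that molecule O8-C10 gains double-bond character. What stays behind is the ring of six carbons C11, C1, C4, C3, C7 and C9, which in the reactant is a six-membered ring with two double bonds and in the product `COC(=O)[c:11]1[cH:1][cH:4][cH:3][c:7](CO)[cH:9]1` is a benzene ring. Around that ring, C9-C11, C9-C7, C1-C4 and C4-C3 each gain double-bond character, while C11-C1 and C7-C3, drawn double in the reactant, become bonds of the benzene ring. The two groups keep their places in the product: the methyl ester group on C11 and the hydroxymethyl group on C7, with C9 as the ring carbon between them. C9 keeps its hydrogen, as do C1, C3 and C4.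

A bond's progress is the share made of its change in Wiberg bond order from end to end of the path; the energies, electronic, in the gas phase, at B3LYP-D3(BJ)/def2-SVP, count from the minimum at the reactant end of the path. The barrier comes to 14.7 kcal/mol, the reaction energy to -53.8 kcal/mol. At the saddle point C9-C10 measures 1.73 Å (bond order 0.66) and C4-O8 measures 1.94 Å (bond order 0.44). At the saddle point the two breaking bonds have come 39% of their way on the mean; its class, 372 steps computed alike, has a median of 39%, with eight of ten from 36% to 41%: this step lies inside that span. Up to a reaction energy of -53.4 kcal/mol, their median, these steps make up the more downhill half, with saddle points at a median of 39%; the other half at 39%: within a point of each other: in this class the two halves do not part; this step is of the more downhill half. Three classes computed alike, in the order of their median reaction energies, each with that median and with the median of how far the bonds have come at its saddle points: this step's class, 372 steps: -53.4 kcal/mol, 39%; a rearrangement of an isocyanide to a nitrile, 195 steps: -19.3 kcal/mol, 61%; a Cope rearrangement, 509 steps: -2.0 kcal/mol, 49%. Over the steps of this step's class the bond in C9-C10's place is the further along at the saddle point in 0 of every 100, the one in C4-O8's place in 83; in 17 the two are level or no call can be made; in this step C4-O8 is the further along. Eight of ten or more of the steps of this step's class keep within 3 points of its median; allow for as much on a next step of the class.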